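The bonds to be broken and made are read, by their atom labels, from the reaction as drawn: `CC(=O)Oc1ccccc1-[n:4]1[n:7][n:2][c:6](C)[n:8]1>>CC(=O)Oc1ccccc1[N-:4][N+:8]#[C:6]C.[N:7]#[N:2]`. The step drawn here, read from left to right, is a loss of dinitrogen from a 2,5-disubstituted tetrazole to a nitrile imine.

Two bonds have to break, C6-N2 and N4-N7, and both are bonds of the tetrazole ring. Two other ring bonds, C6-N8 and N7-N2, stay between the same atoms and are drawn as triple bonds on the product side. No pair of atoms that stands apart in the reactant is joined in the products, so what is made here is bond order on those two links.

The reactant, `CC(=O)Oc1ccccc1-[n:4]1[n:7][n:2][c:6](C)[n:8]1`, is a single molecule with two rings. Its tetrazole is a five-membered ring of four nitrogens and one carbon. Going round it, the atoms run N4, N7, N2, C6, N8 and back to N4. N4 carries the benzene ring, C6 carries a methyl group, and N7, N2 and N8 carry no substituent. The benzene ring has a second substituent on the carbon next to the one bonded to N4: an acetate ester, joined to the ring through its single-bonded oxygen. The reactant is drawn with no formal charges in the ring.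

Two molecules come out. N7 and N2 leave as dinitrogen, `N#N`. The other product, `C[C:6]#[N+:8][N-:4]c1ccccc1OC(C)=O`, has an open chain in place of the ring: C6 bears its methyl group and a triple bond to N8, N8 bears a formal positive charge, and N4 bears a formal negative charge and the benzene ring, with the ester still in place.

Counted from the reactant at its lowest located minimum: electronic energies, gas phase, geometries from B3LYP-D3(BJ)/def2-SVP throughout. The barrier of this step: 38.0 kcal/mol at B3LYP-D3(BJ)/def2-SVP; 45.6 kcal/mol at ωB97M-V/def2-TZVP; the move, +7.6 kcal/mol. For that change the class's median is +7.9 kcal/mol over 125 steps computed alike; eight of ten lie between +6.8 kcal/mol and +9.0 kcal/mol; this step lies inside that span. Add the class's median to a barrier at B3LYP-D3(BJ)/def2-SVP: in eight of ten or more of these steps the sum lay within 1.1 kcal/mol of the barrier at ωB97M-V/def2-TZVP; on a next step of the class allow for as much. This step's own sum, 45.9 kcal/mol, misses its barrier at ωB97M-V/def2-TZVP by 0.3 kcal/mol: within the allowance.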